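`C/[CH:4]=[CH:3]/[CH2:7][CH2:5]/[CH:2]=[CH:9]/C(N)=O>>C[C@@H:4]([CH:3]=[CH2:7])[C@@H:9](C(N)=O)[CH:2]=[CH2:5]`
`CC(=O)O/[CH:9]=[CH:2]/[CH2:5][CH2:7]/[CH:3]=[CH:4]/C>>CC(=O)O[C@H:9]([C@@H:4](C)[CH:3]=[CH2:7])[CH:2]=[CH2:5]`
The two reactions drawn here belong to one class: read from left to right, each is a Cope rearrangement.

The single change between the two structures is the group on C9: a carbamoyl group in the carbamoyl member, an acetoxy group in the acetoxy member. The carbamoyl group is joined to C9 through its carbonyl carbon, the acetoxy group through its ester oxygen. Each reactant is an open chain with two carbon-carbon double bonds, C2-C9 and C3-C4, whose inner ends, C2 and C3, are linked through the methylene carbons C5 and C7. In both members C4 carries a methyl group. In the same step, the new bond C4-C9 forms and C7-C5 breaks. C3-C7 rises to a double bond, and so does C5-C2; C4-C3 drops to a single bond, and so does C2-C9. The varied group thus sits directly on an atom that gains a bond. Each product is again a diene, now with two terminal vinyl groups, one made of C2 and C5, the other of C3 and C7. C9 bears the varied group and the first vinyl group; C4 bears the methyl group and the second. C4 and C9 are neighbouring stereocentres.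

Both members' barriers are counted from the reactant at its lowest located minimum; gaps of 1.0 kcal/mol or less are left uncalled; each structure is the one optimised at B3LYP-D3(BJ)/def2-SVP, whatever the level of its energy; all barriers here are electronic energies in the gas phase.

At B3LYP-D3(BJ)/def2-SVP one finds a barrier of 32.1 kcal/mol for the carbamoyl member and of 34.4 kcal/mol for the acetoxy member, a gap of 2.3 kcal/mol with the carbamoyl member as the lower.

At ωB97M-V/def2-TZVP the calculation gives 38.4 kcal/mol for the carbamoyl member and 39.2 kcal/mol for the acetoxy member; with 0.8 kcal/mol between the two, the barriers are too close to call.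

With the change of level the carbamoyl member's barrier moves by +6.3 kcal/mol and the acetoxy member's by +4.8 kcal/mol; the acetoxy member's barrier less the carbamoyl member's makes a gap of +2.3 kcal/mol before the change and of +0.8 kcal/mol after, a move of 1.5 kcal/mol.

Taking the counted pairs of the class together, 249 pairs of 192 reactions, 7.7 kcal/mol is the median size of a barrier's move and 0.7 kcal/mol that of a gap's; eight of ten gaps move by 1.4 kcal/mol or less; the order that is called at B3LYP-D3(BJ)/def2-SVP, in 150 pairs, stands at ωB97M-V/def2-TZVP in 126, is turned round in none and is too close to call in 24; this pair is among those counted.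

Where a further pair of the class comes in, the gap at ωB97M-V/def2-TZVP is estimated as the gap at B3LYP-D3(BJ)/def2-SVP, plus or minus 1.4 kcal/mol in eight cases of ten; against a gap's 0.7 kcal/mol, a barrier's own median move is 7.7 kcal/mol: twice as much or more; none of these numbers says how accurate either level is.

Here the gap moves by 1.5 kcal/mol, which is beyond the allowance of 1.4 kcal/mol; the order of the two is called at B3LYP-D3(BJ)/def2-SVP and too close to call at ωB97M-V/def2-TZVP.

How often such an estimate holds was counted on some computed cases of the class; for further cases it may hold less often.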